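`c1coc(/[CH:3]=[CH:10]/[CH:13]=[CH2:7])c1.CNC(=O)[CH:8]=[CH2:11]`
`C=C/C=C/[c:5]1o[cH:2][cH:1][cH:9]1.CNC(=O)[CH:8]=[CH2:11]`

Note to self: two starting structures, `C=C/C=C/c1ccco1` and `[CH2:11]=[CH:8]C(=O)NC`, and eight paths out of them. The second molecule always reacts through C8 and C11, and C8 carries the methylcarbamoyl group. What differs is the four-carbon unit of the first molecule that takes them up, the way round, and the name, endo or exo.

The open chain offers C3, C10, C13 and C7. Path 3 is drawn like this: `c1coc(/[CH:3]=[CH:10]/[CH:13]=[CH2:7])c1.CNC(=O)[CH:8]=[CH2:11]>>CNC(=O)[C@@H:8]1[CH2:7][CH:13]=[CH:10][C@H:3](c2ccco2)[CH2:11]1`. There C7-C8 forms and C3-C11 forms. C13-C10 gains double-bond character, while C7-C13, C10-C3 and C8-C11 each drop to a single bond, and a six-membered ring closes. Path 1 uses the same chain the other way round, with C7-C11 and C3-C8 as the new bonds: `c1coc(/[CH:3]=[CH:10]/[CH:13]=[CH2:7])c1.CNC(=O)[CH:8]=[CH2:11]>>CNC(=O)[C@@H:8]1[C@H:3](c2ccco2)[CH:10]=[CH:13][CH2:7][CH2:11]1`.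

The five-membered ring offers C5, C9, C1 and C2. C5 carries the chain, and the ring oxygen lies between C5 and C2. Path 5 is drawn like this: `C=C/C=C/[c:5]1o[cH:2][cH:1][cH:9]1.CNC(=O)[CH:8]=[CH2:11]>>C=C/C=C/[C@:5]12O[C@H:2]([CH:1]=[CH:9]1)[C@H:8](C(=O)NC)[CH2:11]2`. There C5-C11 forms and C2-C8 forms. C9-C1 gains double-bond character, while C5-C9, C1-C2 and C11-C8 each drop to a single bond. Path 7 turns the second molecule round, with C5-C8 and C2-C11 as the new bonds: `C=C/C=C/[c:5]1o[cH:2][cH:1][cH:9]1.CNC(=O)[CH:8]=[CH2:11]>>C=C/C=C/[C@@:5]12O[C@@H:2]([CH:1]=[CH:9]1)[CH2:11][C@H:8]2C(=O)NC`.

Path 3, path 5, path 7 and path 1 are endo. Each has an exo twin with the same new bonds: path 4, path 6, path 8 and path 2, in that order. All eight have the amide carbonyl group s-cis to the reacting C8-C11 double bond, and at each transition state the reacting atoms form a ring of six atoms.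

Open questions: how far have the forming bonds come at each transition state, how high is each barrier, and what goes along with those barriers?

Conventions for these notes: bond orders are Wiberg bond orders in the IAO basis and charges are IAO charges, at B3LYP-D3(BJ)/def2-SVP. Also, energies are given in electronic energy at ωB97M-V/def2-TZVP//B3LYP-D3(BJ)/def2-SVP in the gas phase and a barrier is counted from the separated molecules, unless something else is named.

Take path 3. On average the two forming bonds stand at 38% of their change in bond order at the transition state of path 3, and the transition state of path 3 is early. The calculation gives a barrier of 19.0 kcal/mol in electronic energy above the separated molecules at ωB97M-V/def2-TZVP//B3LYP-D3(BJ)/def2-SVP in the gas phase on path 3.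

Now the ring, endo, with C5-C11 and C2-C8. On average the two forming bonds stand at 50% of their change in bond order at the transition state of path 5, and the transition state of path 5 is central. Computed, the climb comes out as a barrier of 20.5 kcal/mol in electronic energy above the separated molecules at ωB97M-V/def2-TZVP//B3LYP-D3(BJ)/def2-SVP in the gas phase on path 5.

Turn the second molecule round. On average the two forming bonds stand at 44% of their change in bond order at the transition state of path 7, and the transition state of path 7 is central. Next to that stands a barrier of 17.7 kcal/mol in electronic energy above the separated molecules at ωB97M-V/def2-TZVP//B3LYP-D3(BJ)/def2-SVP in the gas phase on path 7.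

Back to the chain, with C7-C11 and C3-C8. On average the two forming bonds stand at 35% of their change in bond order at the transition state of path 1, and the transition state of path 1 is early. This one comes to a barrier of 15.2 kcal/mol in electronic energy above the separated molecules at ωB97M-V/def2-TZVP//B3LYP-D3(BJ)/def2-SVP in the gas phase on path 1.

Then the exo twins. On average the two forming bonds stand at 37% of their change in bond order at the transition state of path 4, and the transition state of path 4 is early. Its climb is a barrier of 17.7 kcal/mol in electronic energy above the separated molecules at ωB97M-V/def2-TZVP//B3LYP-D3(BJ)/def2-SVP in the gas phase on path 4.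

On average the two forming bonds stand at 50% of their change in bond order at the transition state of path 6, and the transition state of path 6 is central. The calculation has a barrier of 21.3 kcal/mol in electronic energy above the separated molecules at ωB97M-V/def2-TZVP//B3LYP-D3(BJ)/def2-SVP in the gas phase on path 6 here.

On average the two forming bonds stand at 43% of their change in bond order at the transition state of path 8, and the transition state of path 8 is central. Beside it goes a barrier of 18.4 kcal/mol in electronic energy above the separated molecules at ωB97M-V/def2-TZVP//B3LYP-D3(BJ)/def2-SVP in the gas phase on path 8.

On average the two forming bonds stand at 35% of their change in bond order at the transition state of path 2, and the transition state of path 2 is early. That leaves a barrier of 14.9 kcal/mol in electronic energy above the separated molecules at ωB97M-V/def2-TZVP//B3LYP-D3(BJ)/def2-SVP in the gas phase on path 2.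

Now the eight barriers side by side. The lowest barriers in electronic energy above the separated molecules at ωB97M-V/def2-TZVP//B3LYP-D3(BJ)/def2-SVP in the gas phase in the series are about the same: 14.9 kcal/mol on path 2 and 15.2 kcal/mol on path 1. For that pair, the barrier in electronic energy above the separated molecules at ωB97M-V/def2-TZVP//B3LYP-D3(BJ)/def2-SVP in the gas phase of path 1 and that of path 2 lie 0.3 kcal/mol apart, which counts as about the same, and path 2 and path 1 lie too close to name a winner. Across the series there is a range of 6.4 kcal/mol between the lowest and the highest value of the barrier in electronic energy above the separated molecules at ωB97M-V/def2-TZVP//B3LYP-D3(BJ)/def2-SVP in the gas phase in the series. On the other side of the series, the highest barriers in electronic energy above the separated molecules at ωB97M-V/def2-TZVP//B3LYP-D3(BJ)/def2-SVP in the gas phase in the series are about the same: 21.3 kcal/mol on path 6 and 20.5 kcal/mol on path 5.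

Two twins and one ring pair are worth noting. For the twins with C7-C8 and C3-C11, the barrier in electronic energy above the separated molecules at ωB97M-V/def2-TZVP//B3LYP-D3(BJ)/def2-SVP in the gas phase on path 4, 17.7 kcal/mol, is lower than that on path 3, 19.0 kcal/mol. On the ring, the barrier in electronic energy above the separated molecules at ωB97M-V/def2-TZVP//B3LYP-D3(BJ)/def2-SVP in the gas phase on path 7, 17.7 kcal/mol, is lower than that on path 5, 20.5 kcal/mol.

How do the two forming bonds of each path stand to one another? For the chain, C3-C11 and C7-C8 are about equally far along at the transition state of path 3, and C3-C11 and C7-C8 are about equally far along at the transition state of path 4. With these come a synchronicity of 0.97 at the transition state of path 3 and a synchronicity of 0.96 at the transition state of path 4.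

With the chain the other way round, at the transition state of path 1, C7-C11 is further along than C3-C8, and at the transition state of path 2, C7-C11 is further along than C3-C8. Alongside stand a synchronicity of 0.68 at the transition state of path 1 and a synchronicity of 0.65 at the transition state of path 2.

On the ring, at the transition state of path 7, C5-C8 is less advanced than C2-C11, and C2-C11 is further along than C5-C8 at the transition state of path 8. The calculation adds a synchronicity of 0.60 at the transition state of path 7 and a synchronicity of 0.53 at the transition state of path 8.

For the remaining ring exo path, C5-C11 and C2-C8 are about equally far along at the transition state of path 6, with a synchronicity of 0.97 at the transition state of path 6. Its endo twin has a synchronicity of 0.95 at the transition state of path 5.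

Does the share of bond-order change made by the forming bonds at the transition state go along with the barrier?

Among the eight paths, in sixteen of the seventeen pairs that differ in both, the lower barrier in electronic energy above the separated molecules at ωB97M-V/def2-TZVP//B3LYP-D3(BJ)/def2-SVP in the gas phase goes with the smaller mean share of their change in bond order that the two forming bonds have made at the transition state, in the other one with the larger; in five further pairs the barrier differs though that share does not.

Now the reaction energies.

In rising order of the reaction energy in electronic energy between the separate, relaxed molecules of the two sides at ωB97M-V/def2-TZVP//B3LYP-D3(BJ)/def2-SVP in the gas phase: path 2, -43.9 kcal/mol, and path 4, -43.7 kcal/mol, about the same; path 1, -42.6 kcal/mol, and path 3, -42.2 kcal/mol, about the same; path 8, -12.9 kcal/mol, and path 6, -12.4 kcal/mol, about the same; path 7, -11.3 kcal/mol; path 5, -10.0 kcal/mol.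

Does the reaction energy go along with the barrier?

Among the eight paths, in sixteen of the nineteen pairs that differ in both, the lower barrier in electronic energy above the separated molecules at ωB97M-V/def2-TZVP//B3LYP-D3(BJ)/def2-SVP in the gas phase goes with the lower reaction energy between the separate, relaxed molecules of the two sides, in the other three with the higher; in three further pairs the barrier differs though the reaction energy does not.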